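Start with what sits on and next to the reacting carbons in `F[C:5]([CH:7]=[CH2:1])=[CH2:2].C/[CH:6]=[CH:4]/C#N>>C[C@H:6]1[CH2:2][C:5](F)=[CH:7][CH2:1][C@@H:4]1C#N`. As drawn, from left to right, this step is a Diels-Alder reaction. The diene, `[CH2:1]=[CH:7][C:5](=[CH2:2])F`, is a chain of four carbons with the double bonds C1-C7 and C5-C2, joined by the single bond C7-C5. Its two outer carbons, C1 and C2, are methylene ends. The fluorine stands on the inner carbon C5, right next to C2, and the other inner carbon, C7, bears a hydrogen. The dienophile, `C/[CH:6]=[CH:4]/C#N`, has the double bond C4-C6: C4 bears the cyano group and a hydrogen, and C6 bears a methyl group and a hydrogen. Two bonds form, C1-C4 and C2-C6. C1-C7, C5-C2 and C4-C6 each drop to a single bond, and C7-C5 rises to a double bond. At the saddle point the reacting atoms form a ring of six atoms, exo with the cyano group as the reference group. What is new in the product, `C[C@H:6]1[CH2:2][C:5](F)=[CH:7][CH2:1][C@@H:4]1C#N`, is a six-membered carbon ring, with the fluorine on its one double bond and with C1 and C2 as ring methylene groups.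

Both barriers count from the separated molecules, at B3LYP-D3(BJ)/def2-SVP, with geometries and harmonic frequencies of that level, as ideal gases at 298.15 K and 1 atm each; in this class two molecules meet at the saddle point. To reach a free energy of activation the electronic barrier is corrected for zero-point energy, for thermal enthalpy and, through minus the temperature times its change, for entropy. This step's barrier: 14.9 kcal/mol in electronic energy, 29.6 kcal/mol in free energy; the correction is +14.7 kcal/mol. +13.9 kcal/mol is the entropy term by itself: where two molecules moved and turned freely, one unit does so at the saddle point, and the rest has become vibration. In the 3,917 steps counted for this class the median correction is +15.0 kcal/mol, four in five from +14.2 kcal/mol to +15.8 kcal/mol; this step's correction lies inside that range. With only the electronic barrier of a further step in hand: add 15.0 kcal/mol, keep 0.8 kcal/mol as margin; at least four of five counted steps lay inside. The rule's answer for this step is 29.9 kcal/mol, the calculated barrier 29.6 kcal/mol; they part by 0.3 kcal/mol: inside the margin.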